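What happens in `CCC(=O)[C:5](COC/[CH:9]=[CH:6]/[CH:7]=[CH2:1])=[CH2:2]>>CCC(=O)[C@@:5]12COC[C@H:9]1[CH:6]=[CH:7][CH2:1][CH2:2]2`, and how high is its barrier?

Start with what the reacting carbons carry. C5 has three neighbours: the carbonyl carbon of an ethyl ketone, a methylene that opens the ether chain, and C2, joined to it by a double bond. C2 is a plain methylene end, with two hydrogens and nothing else. Now walk along the chain from C5: a methylene, an oxygen, a methylene, and then C9. C9 has one hydrogen and begins a run of four carbons, C9, C6, C7 and C1, and this run ends in the methylene C1. The drawing has double bonds at C6-C9 and C1-C7, with a single bond at C7-C6 between them, so the run is a diene. The molecule therefore holds a diene and, tied to it by a chain of three atoms, one more double bond, C2-C5.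

Next, compare the ends of these two units with the product as drawn. C1 is now bonded to C2, and C9 is bonded to C5. Two bonds form in this one step, and none breaks: C1-C2 forms and C9-C5 forms. C1-C7 drops to a single bond, C6-C9 drops to a single bond, C2-C5 drops to a single bond, and C7-C6 rises to a double bond.

Count the rings in the product. Six carbons, C5, C9, C6, C7, C1 and C2, make one ring, and its one double bond is C7-C6. The old chain, with C5 and C9, makes a second ring of five atoms, and it contains the oxygen. The two rings share the new bond C9-C5. The ketone stays on C5 as a group outside both rings, and C9 keeps its hydrogen.

The calculation describes the transition state of this step as trans, with the ketone's carbonyl group s-cis to the C2-C5 double bond.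

Each number in a solvent rests on single points at the gas-phase geometries, in electronic energy at B3LYP-D3(BJ)/def2-SVP, and is set against the gas phase; the barrier is counted from the minimum at the reactant end of the path; up to 0.5 kcal/mol counts as about the same. For this step the calculation gives a barrier of 16.7 kcal/mol in the gas phase. With the conductor-like model, acetonitrile lowers the barrier by 0.8 kcal/mol; toluene lowers it by 0.5 kcal/mol: the second counts as about the same as in the gas phase. With SMD, acetonitrile lowers the barrier by 1.1 kcal/mol; toluene lowers it by 0.7 kcal/mol. Which of the two continuum models is used, the conductor-like one or SMD, moves the barrier by no more than 0.5 kcal/mol for either solvent. Charges are IAO charges. The labelled atoms are the six carbons C1, C2, C5, C6, C7 and C9 as drawn, and at them C1-C2 forms, C9-C5 forms, C1-C7 drops to a single bond, C6-C9 drops to a single bond, C2-C5 drops to a single bond and C7-C6 rises to a double bond. The labelled atoms bear about as much charge, whatever its sign, at the transition state as at the reactant end of the path. Take 100 steps computed alike whose labelled atoms bear about as much charge, signs aside, at the transition state: acetonitrile in the conductor-like model lowers the barrier in 47 of them, leaves it about the same in 35 and raises it in 18; this step is among the 47 with the lower barrier; in SMD acetonitrile lowers this step's barrier.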